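`O=C(O)COc1cc2o[n:6][c:2](-[c:3]3[c:1]([F:5])ccc[cH:7]3)[c:4]2cc1Br`, molecule A, is the first on my desk. Start at the carboxylic acid, follow the short chain through the ether oxygen, and you land on a benzene ring with a bromine on the neighbouring carbon. That ring is fused at C4 to a ring in which an oxygen sits against N6, and C2 of this fused ring holds a separate benzene ring through the single bond C3-C2. Next to the axis of molecule A, C4 belongs to a fused ring, N6 is bare, C1 bears a fluorine and C7 bears a hydrogen. Both geometries and energies were computed with OrbMol v2, which is a neural network potential. Going through the plane brings C1 of molecule A past N6 and C7 past C4. The step, each time, is a biaryl-type turn through the plane. At the transition state the twist about C3-C2 of molecule A comes to 0°; it is about 45° at the start and about 45° at the end. Where C1 of molecule A passes N6, the nearest approach is F5···N6 at 2.62 Å.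

Now take `CCOC(=O)C1=C(C)NC(C)=[C:12](C(=O)OCC)C1[c:14]1n2ccsc2[n:11][c:13]1-[c:10]1[cH:8]ccc[c:15]1F`, molecule B. Begin at an ethyl ester and step onto a nitrogen-containing ring with a methyl group on each side of its nitrogen and a matching ester at C12. The saturated carbon of that ring is bonded to C14, which belongs to a fused pair of rings that also holds a sulfur. Its neighbour C13 carries a benzene ring through the single bond C13-C10. Around C13-C10 of molecule B, C14 bears a branched alkyl carbon, N11 is bare, C15 bears a fluorine and C8 bears a hydrogen. In the flat form of molecule B C14 lines up with C8, and N11 with C15. The twist of one ring against the other of molecule B reads 2° at the saddle point, against about 85° at the start and about 90° at the end. Where C14 of molecule B passes C8, the nearest approach is C12···H8 at 2.46 Å.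

Last is `COc1ccc(Nc2nc3cc[cH:19][c:20](-[c:22]4[c:18](OC)ccc[c:21]4[F:23])[c:17]3o2)cc1`, molecule C. From the methoxy group at the far end, cross a benzene ring to the amine nitrogen, which links it to an oxazole ring fused to a further benzene ring. On that fused benzene ring, C20 sits beside C17 and holds the final benzene ring through C22-C20. Of the four atoms beside the axis of molecule C, C18 bears a methoxy group, C21 bears a fluorine, C19 bears a hydrogen and C17 belongs to a fused ring. In the flat form of molecule C C21 lines up with C19, and C18 with C17. The potential aims to copy ωB97M-V in def2-TZVPD. At the start the twist of one ring against the other of molecule C is about 60°, at the transition state 0°, at the end about 60°. At the transition state, where C21 of molecule C meets C19, F23···H19 is down to 1.86 Å.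

How do the barriers rank across the set? The measure is gas-phase electronic energy, from the starting minimum. The calculation shows a 2.7 kcal/mol barrier for molecule A and a 9.0 kcal/mol barrier for molecule B. Then comes a barrier of 16.4 kcal/mol for molecule C. One starting conformer of each molecule was followed. The end minus the start of molecule A is 0.1 kcal/mol, too little to call one the lower. From the lowest barrier to the highest the order is molecule A, molecule B, molecule C. The end of molecule B lies at 0.2 kcal/mol against the start, which counts as level. These molecules differ in more than the groups beside the axis. End minus start of molecule C is 0.1 kcal/mol, too little to call one the lower. A single saddle point was located for each molecule, and more may exist.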